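`[CH2:2]=[N+:6]=[N-:1].C/[CH:3]=[N:4]/c1ccc([N+](=O)[O-])cc1`

Two hydrogens and nothing else sit on C2 of diazomethane, `[CH2:2]=[N+:6]=[N-:1]`, the carbon end of a chain of C2, N6 and N1 in which N6 carries the formal positive charge and the terminal N1 the formal negative one. The partner, `C/[CH:3]=[N:4]/c1ccc([N+](=O)[O-])cc1`, is an imine: C3 bears a methyl group and one hydrogen, and N4 bears a phenyl ring with a nitro group para to the nitrogen. The reaction as drawn is `[CH2:2]=[N+:6]=[N-:1].C/[CH:3]=[N:4]/c1ccc([N+](=O)[O-])cc1>>C[C@H:3]1[CH2:2][N:6]=[N:1][N:4]1c1ccc([N+](=O)[O-])cc1`. The step drawn here, read from left to right, is a 1,3-dipolar cycloaddition of a diazo compound to an imine.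

Each end of the diazo chain meets one end of the imine double bond. The carbon end C2 attaches to the imine carbon: C2-C3 forms. The terminal nitrogen N1 attaches to the imine nitrogen: N1-N4 forms. No bond is drawn as breaking, and no atom leaves either molecule. C2-N6 drops to a single bond, and C3-N4 drops to a single bond. The link N6-N1 is drawn as a double bond on both sides of the arrow, and the formal charges on N6 and N1 are absent from the drawn product. The nitro group and the methyl group stand unchanged on both sides.

New in the product, `C[C@H:3]1[CH2:2][N:6]=[N:1][N:4]1c1ccc([N+](=O)[O-])cc1`, is a five-membered ring of two carbons and three nitrogens. C3 is now a stereocentre, drawn with one configuration, and carries its methyl group and hydrogen between C2 and N4. C2 is a methylene group joined to C3 and N6, and N4 holds the aryl group along with its bonds to C3 and N1.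

Counted from the separated molecules: electronic energies, gas phase, geometries from B3LYP-D3(BJ)/def2-SVP throughout. -6.6 kcal/mol: by so much this step's barrier moves from B3LYP/def2-SVP, 18.8 kcal/mol, to B3LYP-D3(BJ)/def2-SVP, 12.2 kcal/mol. Eight of ten of the 54 steps of its class computed alike show a move between -10.2 kcal/mol and -6.6 kcal/mol, with a median of -8.5 kcal/mol: this step lies at the upper edge of that span. For a next step of this class computed alike: add the class's median to the barrier at B3LYP/def2-SVP and allow for 1.9 kcal/mol: in eight of ten or more of these steps the sum lay that near the barrier at B3LYP-D3(BJ)/def2-SVP. This step's own sum, 10.3 kcal/mol, misses its barrier at B3LYP-D3(BJ)/def2-SVP by 1.9 kcal/mol: within the allowance; without the median added the miss is 6.6 kcal/mol; this step is one of the 54 steps counted.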